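Student: What happens, bond by bond, in `CC[N:1]=[N+:3]=[N-:9].C[C:6](C(=O)C(F)(F)F)=[CH2:8]>>CC[N:1]1[N:3]=[N:9][C@:6](C)(C(=O)C(F)(F)F)[CH2:8]1`?

Tutor: Start with the bonds. N1-C8 forms and N9-C6 forms, and these two new bonds close a ring of five atoms: N1, N3, N9, C6 and C8. C8-C6 drops to a single bond, and N1-N3 drops to a single bond. As drawn, from left to right, this step is a 1,3-dipolar cycloaddition of an azide to an alkene. Partner A is `CC[N:1]=[N+:3]=[N-:9]`, which bears N1, N3 and N9, and partner B is `[CH2:8]=[C:6](C)C(=O)C(F)(F)F`, which bears C6 and C8.

Now look at what sits around the reacting atoms. N1 carries an ethyl group. C8 is a methylene end, while C6 carries a methyl group and a carbonyl group with a trifluoromethyl group on it. That leaves three questions open. Do the two new bonds grow at an equal pace? Which partner gives electrons to the other? What does it cost to bend each partner into shape?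

Take the transition state. How long are the forming bonds there? The optimised structure has 2.00 Å for N1-C8 and 2.33 Å for N9-C6 at the transition state. How far has each one come? Bond orders are Wiberg bond orders in the IAO basis and charges are IAO charges, at B3LYP-D3(BJ)/def2-SVP. On that footing, the bond order of N1-C8 at the transition state, 0.42, is larger than that of N9-C6, 0.26. N1-C8 has made 43% of its change in bond order at the transition state, and N9-C6 has made 27% of its change in bond order. The two forming bonds have made 35% of their change in bond order on average. Inside the partners, the calculation has a bond order of 1.44 for C8-C6, a bond order of 1.42 for N1-N3 and a bond order of 2.15 for N3-N9. Where does this point lie between the two ends? This is an early transition state, and the path has a single stage.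

Which way do the electrons go? In the calculation, partner A has given up 0.09 e of charge at the transition state, and partner B has taken up 0.09 e of charge at the transition state. Among the frontier orbitals, the gap from the HOMO of partner A to the LUMO of partner B at B3LYP-D3(BJ)/def2-SVP, 4.5 eV, is smaller than the gap from the HOMO of partner B to the LUMO of partner A at B3LYP-D3(BJ)/def2-SVP, 7.1 eV.

Now for the cost of bending the partners, and for the height of the barrier. The level is ωB97M-V/def2-TZVP//B3LYP-D3(BJ)/def2-SVP in the gas phase and the energies are given in electronic energy, unless something else is named; a barrier is counted from the complex of the two partners. The electronic distortion energy of partner B at B3LYP-D3(BJ)/def2-SVP in the gas phase, 7.7 kcal/mol, is smaller than that of partner A, 18.3 kcal/mol. The 18.3 kcal/mol of electronic energy to distort partner A, the 7.7 kcal/mol of electronic energy to distort partner B and the electronic interaction energy of -18.3 kcal/mol between them add up to the barrier of 7.7 kcal/mol in electronic energy above the separated molecules at B3LYP-D3(BJ)/def2-SVP in the gas phase. From the complex, the climb comes out as a barrier in electronic energy above the complex of the two partners at ωB97M-V/def2-TZVP//B3LYP-D3(BJ)/def2-SVP in the gas phase that comes to 18.9 kcal/mol. And where does the step end? It ends with a reaction energy in electronic energy between the minima at the two ends of the path at ωB97M-V/def2-TZVP//B3LYP-D3(BJ)/def2-SVP in the gas phase that comes to -22.5 kcal/mol.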